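The ring to keep in view is the one the reacting atoms form at the saddle point of `CC[C:2](C)=[N+:4]=[N-:5].CS[C:6]#[CH:7]>>CC[C@:2]1(C)[N:4]=[N:5][C:6](SC)=[CH:7]1`: five atoms, C2, N4, N5, C6 and C7. The step drawn here, read from left to right, is a 1,3-dipolar cycloaddition of a diazo compound to an alkyne.

Going round those atoms, starting on the left partner. C2 is the diazo carbon. It carries an ethyl group and a methyl group, has no hydrogen, and is double-bonded to N4. N4 is the inner nitrogen and bears the formal plus charge. N5 is the terminal nitrogen, bears the formal minus charge, and has N4 as its one neighbour.

Now the right partner, the alkyne. C6 and C7 are joined by the triple bond. C6 carries a sulfur atom, and that sulfur carries a methyl group. C7 carries one hydrogen. The two alkyne carbons are therefore different, a sulfur end and a hydrogen end, and the drawn product tells me which way round the partners meet.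

The bond changes, as drawn. C2-C7 forms, joining the diazo carbon to the hydrogen-bearing alkyne carbon. N5-C6 forms, joining the terminal nitrogen to the sulfur-bearing alkyne carbon. Those are the two new bonds. In the same step, C2-N4 drops to a single bond and C6-C7 drops to a double bond. The two nitrogens are drawn double-bonded on both sides of the arrow, and the formal charges are gone in the product. Nothing leaves: every atom of both partners ends up in the one product molecule, and C7 still has its hydrogen.

Reading the product once round, so I have it straight later. C2 now has four different neighbours: the ethyl group, the methyl group, N4 and C7. It is drawn with a defined configuration. N4 is double-bonded to N5, N5 is bonded to C6, C6 still carries the sulfur with its methyl group, and C6 is double-bonded to C7. C7 closes the ring back to C2. So the sulfur group ends up on the ring carbon next to N5, and the ethyl and methyl groups on the ring carbon next to N4.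

How far a bond has come means the share that it has made of its change in Wiberg bond order between the path's two ends; energies are electronic, at B3LYP-D3(BJ)/def2-SVP, in the gas phase, counted from the complex of the two partners. This step's barrier is 10.1 kcal/mol and its reaction energy -52.6 kcal/mol. The saddle point has C2-C7 at 2.20 Å (bond order 0.30) and N5-C6 at 2.47 Å (bond order 0.19). 23%: so far, on the mean, the two forming bonds have come at the saddle point; over 233 steps of the class, computed alike, the median is 27%, and the middle eight tenths run from 23% to 30%: this step lies at the lower edge of that span, within a point of its end. These steps split at their median reaction energy, -44.0 kcal/mol: the more downhill half has its saddle points at a median of 25%, the other half at 28%: in this class the bonds have come less far at the saddle points of the more downhill steps; this step is of the more downhill half. Three classes computed alike, in the order of their median reaction energies, each with that median and with the median of how far the bonds have come at its saddle points: this step's class, 233 steps: -44.0 kcal/mol, 27%; a 1,3-dipolar cycloaddition of a sulfine (a thiocarbonyl oxide) to an alkene, 299 steps: -30.6 kcal/mol, 37%; a [2+2] cycloreversion of a beta-lactone to a ketene and a carbonyl compound, 143 steps: +25.4 kcal/mol, 62%. A next step of this step's class has 4 points to allow for around the class's median: eight of ten or more of its steps keep within that; less far the more downhill that next step is. At the more reliable ωB97M-V/def2-TZVP the median reaction energy for the 1,3-dipolar cycloaddition of a sulfine to an alkene would be about -27 kcal/mol in place of -30.6 kcal/mol.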